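In `N#Cc1ccc([N+:7]([CH-:9][CH:1]=[CH2:3])=[CH2:8])cc1>>N#Cc1ccc([N:7]2[CH:9]=[CH:1][CH2:3][CH2:8]2)cc1`, the bond to be made is C8-C3. N7-C8 drops to a single bond and C1-C3 drops to a single bond, while C9-C1 rises to a double bond.

The step drawn here, read from left to right, is a 1,5-electrocyclisation of a C-vinyl azomethine ylide.

What is the reactant? It is an open chain of five atoms, C3, C1, C9, N7 and C8. N7 bears a formal plus charge and C9 a formal minus charge. C1 and C9 each carry one hydrogen. N7 also bears a benzene ring, and a cyano group stands para to N7 on that ring.

What stands at the two ends of the chain? C3 is a methylene end, doubly bonded to C1. C8 is a methylene end, doubly bonded to N7.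

What is the product? It is a neutral molecule with a five-membered ring of one nitrogen and four carbons, N7, C9, C1, C3 and C8. Within that ring, C3 and C8 are neighbouring methylene groups, and C9 and C1 are the two alkene carbons, with C9 on N7.

The barriers told here are electronic energies, all at B3LYP-D3(BJ)/def2-SVP; as its zero a barrier has the reactant at its lowest located minimum; a solvent model enters by single points alone, on the geometries optimised in the gas phase.

For this step the calculation gives a barrier of 7.9 kcal/mol in a conductor-like polarizable continuum model of acetonitrile and of 7.5 kcal/mol in the SMD (solvation model based on density) continuum model of acetonitrile, a shift of -0.4 kcal/mol with the change of model.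

In the class as counted, 169 steps, the shifts centre on a median of -0.5 kcal/mol, with eight of ten inside -0.6 kcal/mol to -0.3 kcal/mol; this step is one of the counted; it lies within that span.

With a further step of the class in view, the estimate of the barrier in the SMD model of acetonitrile is the value in the conductor-like model of acetonitrile less 0.5 kcal/mol; the margin that goes with the estimate is 0.2 kcal/mol, the farthest that the span runs from its median; what the margin covers is the shift's spread among the counted steps, not a model's error.

This step's barrier by the rule is 7.9 kcal/mol less 0.5 kcal/mol, which is 7.4 kcal/mol; the calculation in the SMD model of acetonitrile gives 7.5 kcal/mol, and that leaves 0.1 kcal/mol, inside the margin; had nothing been taken off, 0.4 kcal/mol would lie between the two.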